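On seeing `C1COCCN2C(=O)C(C(=O)N12)c1c(cc(C)cc1[C:8]#[CH:5])C#C.c1(ccc(C[N:9]=[N+:3]=[N-:4])cc1)F>>[n:4]1[c:8]([cH:5][n:9]([n:3]1)Cc1ccc(F)cc1)-c1cc(cc(c1C1C(=O)N2N(CCOCC2)C1=O)C#C)C`, the forecaster reasoned that neither partner should be strongly activated. The drawing shows a cycloaddition of an azide to a terminal alkyne that gives the 1,4-triazole. The forecaster had the structures, the changing bonds, the method and the questions, but no number.

Take a moment with the drawing, as you would at your desk. C5 is the terminal alkyne carbon and carries the hydrogen, and C8 is bonded to the aryl ring. N9 carries the fluorobenzyl group, N3 is the central azide nitrogen, and N4 is the terminal one. Two bonds form, C5-N9 and C8-N4. The other alkyne on the aryl ring is untouched as drawn, and so is the ring with the two carbonyl groups.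

How high should the barrier be? The forecaster argued that the alkyne would have no strong acceptor directly attached. The forecaster judged that the aryl ring would be twisted by the large ring beside it, and mistakenly took this to limit its conjugation with the reacting alkyne, though a linear alkyne stays conjugated with an attached aryl ring at any angle of twist. The fluorobenzyl group was thought to behave like a simple alkyl group on the azide. The forecaster reasoned that the main cost would be bending the azide and the alkyne away from linearity. A slight penalty from the large neighbouring ring was expected to be offset by some stabilisation from the aryl ring. The forecaster inferred a barrier from these costs.

And the forming bonds? The forecaster pictured C5-N9 as the shorter one, with the terminal carbon C5 open to approach. The forecaster expected C8-N4 to be the longer one because it would have to form at a hindered carbon beside the aryl ring.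

Now to the calculation. The source of both geometries and energies is the neural network potential OrbMol v2. The potential approximates ωB97M-V/def2-TZVPD. A small network trained on similar steps at the potential's target DFT level corrected geometries and energies alike. The zero is the complex of both partners, with gas-phase electronic energy.

What does the step cost you? It carries a 24.6 kcal/mol barrier. The blind forecast of 22.0 kcal/mol for the barrier lay 2.6 kcal/mol too low. Across the whole step the calculation shows a -67.6 kcal/mol reaction energy, between the minima at either end. The barrier is counted from a single conformer and arrangement of the partners, and a lower one is not ruled out.

Next, look inside the saddle point. GFN2-xTB gave both the charges and the Wiberg bond orders. In the forming pair you find C5-N9 with a bond order of 0.27 in the transition structure and C8-N4 with a bond order of 0.26. Within the old alkyne and azide units, the same picture has C5-C8 with a bond order of 2.51, N9-N3 with a bond order of 1.45 and N3-N4 with a bond order of 2.08. Between the partners, the substrate has given up electron density at the transition state, and the fluorobenzyl azide has taken up electron density at the transition state.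

What about distances? For scale, the optimised product has C5-N9 of length 1.35 Å at the path's product end and a C8-N4 distance of 1.36 Å at the end of the path. Turn back to the saddle point, and you read a C5-N9 distance of 2.13 Å in the transition state, and the guess of 2.15 Å for C5-N9 was 0.02 Å too long. For the other forming bond, the computed structure has a C8-N4 length of 2.15 Å in the transition state: the guess of 2.24 Å for C8-N4 turned out 0.09 Å too long.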